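The one bond that has to be made in `C[C:9]#[N+:3][C-:5](c1cccnc1)[CH:8]=[CH2:1]>>C[C:9]1=[N:3][C:5](c2cccnc2)=[CH:8][CH2:1]1` is C9-C1, and the drawing shows no bond that has to be broken outright. The step drawn here, read from left to right, is a 1,5-electrocyclisation of a C-vinyl nitrile ylide. In the reactant, the five reacting atoms form an open chain that runs C9, N3, C5, C8, C1. C9 carries a methyl group and no hydrogen, and a triple bond joins it to N3, which bears the formal positive charge. N3 is bonded to C5, which bears the formal negative charge and no hydrogen. Besides N3, C5 carries two substituents. One is a pyridine ring, attached through a ring carbon that is separated from the ring nitrogen by one further ring carbon. The other is the vinyl group, whose inner carbon C8 bears one hydrogen and whose methylene end C1 bears two. The pyridine ring carries no labelled atom, and none of its bonds stands among those that change. The two ends of the chain, C9 and C1, are the atoms that meet. C9-C1 forms and closes the ring. C8-C1 drops to a single bond, and C5-C8 rises to a double bond. C9-N3, a triple bond in the reactant, is a double bond in the product. No hydrogen moves. The product is a neutral five-membered ring of four carbons and one nitrogen, in which neither formal charge remains and C1 is a ring methylene bonded to C9 and C8. Electronic energies in the gas phase, barriers from the reactant at its lowest located minimum; both levels on geometries from B3LYP-D3(BJ)/def2-SVP. At B3LYP/def2-SVP this step's barrier is 12.3 kcal/mol, at B3LYP-D3(BJ)/def2-SVP 11.5 kcal/mol: a move by -0.8 kcal/mol. Its class, 66 steps computed alike, has a median of -0.8 kcal/mol for that change, with eight of ten from -1.5 kcal/mol to -0.2 kcal/mol: this step lies inside that span. The barrier at B3LYP/def2-SVP with the class's median added came within 0.7 kcal/mol of the barrier at B3LYP-D3(BJ)/def2-SVP in eight of ten or more of these steps: allow for as much on a next step of the class. For this step the sum is 11.5 kcal/mol and the barrier at B3LYP-D3(BJ)/def2-SVP 11.5 kcal/mol: 0.0 kcal/mol apart, within the allowance; with nothing added the two barriers lie 0.8 kcal/mol apart; this step is one of the 66 steps counted.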